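How far along its path does the saddle point of this step lie, and how does it stand beside other steps of its kind?

Let us stand at the reactant end of the path, before any bond has started to change. Two separate molecules lie there, and the whole step reads `[CH2:5]=[N+:8]=[N-:3].CC(=O)c1ccc([C:6]#[CH:9])cc1>>CC(=O)c1ccc([C:6]2=[CH:9][CH2:5][N:8]=[N:3]2)cc1`.

As drawn, from left to right, this step is a 1,3-dipolar cycloaddition of a diazo compound to an alkyne.

The diazo compound is diazomethane, `[CH2:5]=[N+:8]=[N-:3]`: a chain of the three atoms C5, N8 and N3. C5 carries two hydrogens and is drawn with a double bond to N8. N8 bears a formal positive charge and is drawn with a double bond to N3, which bears a formal negative charge and has no other neighbour.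

The alkyne is `CC(=O)c1ccc([C:6]#[CH:9])cc1`. Its triple bond joins C9, which carries one hydrogen, to C6, which carries a benzene ring. That ring has an acetyl group at the position para to C6, so the acetyl group sits on the ring and on neither alkyne carbon.

Now read across to the product, `CC(=O)c1ccc([C:6]2=[CH:9][CH2:5][N:8]=[N:3]2)cc1`. Two bonds form. C5-C9 joins the carbon end of the diazo chain to the alkyne carbon with the hydrogen, and N3-C6 joins the nitrogen end of the chain to the alkyne carbon with the benzene ring. The atoms C5, N8, N3, C6 and C9 now make up a five-membered ring.

No bond breaks outright in the drawing: each pair of atoms bonded in the reactants is still bonded in the product. C5-N8 drops to a single bond. C9-C6 is drawn triple in the reactant and double in the product. N8-N3 is drawn double on both sides, and the product shows neither formal charge.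

The groups on the reacting atoms stay where they were. C6 keeps its benzene ring and C9 its hydrogen. C5 keeps both hydrogens and is now a ring methylene between C9 and N8. N3 and N8 carry no hydrogen.

At the saddle point the reacting atoms form a ring of five atoms.

A bond's progress is the share made of its change in Wiberg bond order from end to end of the path; the energies, electronic, in the gas phase, at B3LYP-D3(BJ)/def2-SVP, count from the complex of the two partners.

The step has a barrier of 16.0 kcal/mol and a reaction energy of -51.8 kcal/mol.

At the saddle point C5-C9 measures 2.15 Å (bond order 0.35) and N3-C6 measures 2.56 Å (bond order 0.17).

25%: so far, on the mean, the two forming bonds have come at the saddle point; over 277 steps of the class, computed alike, the median is 26%, and the middle eight tenths run from 23% to 29%: this step lies inside that span.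

Of these steps the half with a reaction energy of -44.4 kcal/mol or under has its saddle points at a median of 25%, the other half at 28%: in this class the bonds have come less far at the saddle points of the more downhill steps; this step is of the more downhill half.

Beside two other classes computed alike, from the most downhill on, each with its median reaction energy and the median of how far the bonds have come at its saddle points: this step's own class, 277 steps: -44.4 kcal/mol, 26%; 35 steps of the kind a haloboration of an alkyne, boron and the halogen adding to one side over four centres: -12.2 kcal/mol, 41%; 422 steps of the kind a Diels-Alder reaction of an azine with an alkene: -5.7 kcal/mol, 42%.

On a next step of this step's class allow for 3 points to either side of the class's median: eight of ten or more of its steps lie within that; less far the more downhill that next step is. At the more reliable ωB97M-V/def2-TZVP the median reaction energy for the Diels-Alder reaction of an azine with an alkene would be about -12 kcal/mol in place of -5.7 kcal/mol.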